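Ring of atoms where the bonds change: five of them at the saddle point of `C=CC[N+:7](=[CH2:9])[O-:5].CO[C:6](C)=[CH2:4]>>C=CC[N:7]1[CH2:9][C@@:6](C)(OC)[CH2:4][O:5]1`, namely C9, N7 and O5 from one partner and C4 and C6 from the other, and the shape there is endo. Endo and exo go by the alkene's methyl group here, and not by its ether group.

Take the partners one at a time. `C=CC[N+:7](=[CH2:9])[O-:5]` is the nitrone: N7 carries an allyl group, a double bond to the methylene carbon C9 and a single bond to O5. Formal charges as drawn: plus on N7, minus on O5. The three atoms run C9, N7, O5, and the two ends of that unit are C9 and O5. `[CH2:4]=[C:6](C)OC` is the enol ether: C6 carries a methoxy group and a methyl group and is double-bonded to the methylene carbon C4. Its two ends are C6 and C4.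

Which end meets which? Read it off the product. `C=CC[N:7]1[CH2:9][C@@:6](C)(OC)[CH2:4][O:5]1` holds a five-membered ring of one nitrogen, one oxygen and three carbons. Going round it from the nitrogen: N7, C9, C6, C4, O5, and back to N7. C9-C6 is a new bond, joining the methylene carbon of the nitrone to the carbon with the methoxy group. O5-C4 is a new bond, joining the oxygen to the methylene end of the enol ether. C9-N7 drops to a single bond, and C6-C4 drops to a single bond. N7-O5 is drawn as a single bond in both the nitrone and the product.

Bookkeeping on the drawing: the formal charges on N7 and O5 are gone in the product. C6 has four different neighbours there, namely the methyl group, the methoxy oxygen, C9 and C4, and it is drawn with a defined configuration. The allyl double bond stands in reactant and product alike, and none of its atoms is labelled. Nothing is lost: every heavy atom of both partners sits in the one product molecule.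

Energies are electronic, at B3LYP-D3(BJ)/def2-SVP; the barrier is counted from the complex of the two partners; each number in a solvent rests on single points at the gas-phase geometries and is set against the gas phase; 0.5 kcal/mol or less counts as about the same. The calculation gives this step a barrier of 24.6 kcal/mol in the gas phase. In the conductor-like model acetonitrile raises the barrier by 1.2 kcal/mol and toluene raises it by 0.6 kcal/mol. In SMD acetonitrile raises the barrier by 1.0 kcal/mol and toluene raises it by 0.6 kcal/mol. The conductor-like model and SMD lie within 0.5 kcal/mol of each other in the barrier, for each solvent. By charge is meant the IAO charge. The labelled atoms are N7, C9 and O5 of the nitrone and C4 and C6 of the enol ether, and at them C9-C6 and O5-C4 form and C9-N7 and C6-C4 drop to single bonds. Signs aside, the labelled atoms bear 0.51 e less charge at the transition state than at the reactant end of the path. Of every 100 of the 7,221 steps computed alike whose labelled atoms bear over 0.10 e less charge, signs aside, at the transition state, acetonitrile in the conductor-like model lowers the barrier in 31, leaves it about the same in 37 and raises it in 32: this step is one of the 32 with the higher barrier; in SMD acetonitrile raises this step's barrier.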